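Which bonds are made and broken in `COC(=O)C[CH2:4][C:2](=O)[CH:5]=[N+:1]=[N-:6]>>COC(=O)C[CH2:4][CH:5]=[C:2]=O.[N:1]#[N:6]`, and how far is the barrier of this step corrected? The step drawn here, read from left to right, is a Wolff rearrangement.

The bond to be made is C4-C5, and the bonds to be broken are C4-C2 and C5-N1. Two further bonds change their order: C2-C5 rises to a double bond, and N1-N6, drawn double in the reactant, is drawn triple in the product.

The reactant `COC(=O)C[CH2:4][C:2](=O)[CH:5]=[N+:1]=[N-:6]` is one open chain with no ring. At one end stands the methyl ester group, whose carbonyl carbon is joined through an unlabelled methylene carbon to C4. C4 is itself a methylene carbon, and its other neighbour is C2. C2 is a ketone carbon: it carries a doubly bonded oxygen and has C4 and C5 as its carbon neighbours. C5 bears one hydrogen and is doubly bonded to N1. N1 carries a positive formal charge and N6, at the end of the chain, a negative one, so the molecule as a whole is neutral. No bond of the ester group or of its two-carbon link to C2 appears among the bonds that change, apart from the bond at C4 itself.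

One molecule goes in and two come out: the ketene `COC(=O)C[CH2:4][CH:5]=[C:2]=O` and dinitrogen `[N:1]#[N:6]`. New in the ketene are C4-C5 and the double bond C2-C5. C5 now bears C4, its hydrogen and C2, while C2 bears C5 and the oxygen, with a double bond to each. N1 and N6 form a separate neutral molecule with a triple bond between them.

B3LYP-D3(BJ)/def2-SVP, gas phase, for energies, geometries and harmonic frequencies alike; in this class one molecule passes through the saddle point, and both barriers count from the reactant at its lowest located minimum. Added here is the change in zero-point energy, the energy that a molecule's vibrations keep even at absolute zero. 43.5 kcal/mol in electronic energy, 39.9 kcal/mol with zero-point energy: a correction of -3.6 kcal/mol. 104 reactions of the class are counted: their median correction is -3.6 kcal/mol, and four of five run from -3.9 kcal/mol to -3.3 kcal/mol. What to try on a further reaction of the class: take off 3.6 kcal/mol, allow a margin of 0.3 kcal/mol; at least four cases in five stayed inside that. Here: 43.5 kcal/mol less 3.6 kcal/mol leaves 39.9 kcal/mol, against 39.9 kcal/mol computed: 0.0 kcal/mol apart, inside the margin.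

How often such an estimate holds was counted on some computed cases of the class; for further cases it may hold less often.

With the geometries unchanged, a better level, ωB97M-V/def2-TZVP, gives this step an electronic barrier of 33.4 kcal/mol.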